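Look at the reaction as drawn, class: `C[N-:4][N+:1]#[C:3]c1ccccc1F.c1csc([CH:8]=[O:6])c1>>C[N:4]1[N:1]=[C:3](c2ccccc2F)[O:6][C@H:8]1c1cccs1`. Partner A is `C[N-:4][N+:1]#[C:3]c1ccccc1F`, which bears N1, C3 and N4, and partner B is `[O:6]=[CH:8]c1cccs1`, which bears O6 and C8. Start with what sits on the reacting atoms. On partner A, a methyl group stands on N4, which carries the formal minus charge, and N1, with the formal plus charge, links N4 to C3. C3 bears a phenyl ring with a fluorine on the ring carbon next to the point of attachment. On partner B, C8 is the carbon of the carbonyl group, it bears a hydrogen and a thiophene ring, and O6 is its oxygen.

The step drawn here, read from left to right, is a 1,3-dipolar cycloaddition of a nitrile imine to a carbonyl group.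

Which bonds have to form? C3-O6 and N4-C8 are the new bonds, so a ring of five atoms closes: N4, N1, C3, O6 and C8. What else changes in your drawing? O6-C8 drops to a single bond, and C3-N1 is drawn triple on the left and double on the right. That leaves you with some open questions. Does the path pass through anything on its way? How far have the bonds come at the saddle point? Which partner gives up charge?

Take the path itself: the path has a single stage. Now the transition state. How long are the new bonds there? The optimised structure has 2.10 Å for C3-O6 and 2.13 Å for N4-C8 at the transition state. For comparison, the product has a C3-O6 distance of 1.38 Å at the product end of the path and an N4-C8 distance of 1.46 Å.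

You need one convention for the next part: by bond order is meant the Wiberg bond order in the IAO basis, by charge the IAO charge, at B3LYP-D3(BJ)/def2-SVP. How far has each new bond come? C3-O6 has made 24% of its change in bond order at the transition state, and N4-C8 has made 33% of its change in bond order. The calculation also reports a synchronicity of 0.85 at the transition state. And the bonds that lose order? At the saddle point you find a bond order of 2.09 for C3-N1 at the transition state, a bond order of 1.53 for O6-C8 and a bond order of 1.36 for N4-N1. Where does this place the structure between reactant and product? On average the two forming bonds stand at 28% of their change in bond order, and this is an early transition state.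

Which partner gives electrons? Partner A has given up 0.19 e of charge at the transition state, and partner B has taken up 0.19 e of charge at the transition state.

How high is the barrier? What follows is free energy (low modes after Grimme, 1 M) at ωB97M-V/def2-TZVP on geometries from B3LYP-D3(BJ)/def2-SVP in the gas phase, with each barrier counted from the separated molecules, wherever nothing else is named. In the calculation the step has a barrier of 16.7 kcal/mol at ωB97M-V/def2-TZVP//B3LYP-D3(BJ)/def2-SVP in the gas phase, in free energy (low modes after Grimme, 1 M), above the separated molecules.

What does it cost to bend each partner into shape? The electronic distortion energy of partner B at B3LYP-D3(BJ)/def2-SVP in the gas phase, 6.4 kcal/mol, is smaller than that of partner A, 16.0 kcal/mol. Next comes an electronic interaction energy of -22.0 kcal/mol between the two distorted partners at the transition state at B3LYP-D3(BJ)/def2-SVP in the gas phase.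

Where does the step end? You arrive at the ring with a reaction energy of -38.8 kcal/mol at ωB97M-V/def2-TZVP//B3LYP-D3(BJ)/def2-SVP in the gas phase, in free energy (low modes after Grimme, 1 M), between the separate, relaxed molecules of the two sides.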